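Three bonds have to be made or broken in `C[C:2](=O)[O:7][N-:3][C:8](=[O:1])[c:6]1ccoc1>>C[C:2](=O)[O-:7].c1c[c:6]([N:3]=[C:8]=[O:1])co1`: C6-N3 must form, while C6-C8 and N3-O7 must break. As drawn, from left to right, this step is a Lossen rearrangement of an O-acyl hydroxamate anion to an isocyanate and a carboxylate ion.

Take nothing on trust, and read the drawing atom by atom. In the reactant `C[C:2](=O)[O:7][N-:3][C:8](=[O:1])[c:6]1ccoc1`, N3 carries the negative charge and has two neighbours, O7 and C8. O7 is bonded to C2, the carbonyl carbon of the acetyl end. C8 is a carbonyl carbon, double-bonded to O1. The ring in that molecule has five atoms, one of them oxygen. C6 is the ring atom that carries C8. So C6 has to trade one neighbour for another: it gives up C8 and takes N3. The drawn products show what becomes of the rest: O7 stays on C2 in the ion `CC(=O)[O-]`, and in `[O:1]=[C:8]=[N:3][c:6]1ccoc1` N3 stands on C6, with C8 between N3 and O1. C8-N3 rises to a double bond.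

The drawing gives the two ends and nothing on the way between them, so the path has to be followed from the reactant end. Any number needs its terms stated. Energies are given in electronic energy at B3LYP-D3(BJ)/ma-def2-SVP (with p functions on hydrogen) in a conductor-like polarizable continuum model of water, unless something else is named, and a barrier is counted from the minimum at the reactant end of the path; the geometries were optimised in that medium too. By bond order is meant the Wiberg bond order in the IAO basis, by charge the IAO charge.

The atoms to check are N3, O7 and C6: a bond counts as changed only where its length and its bond order say so. What has become of N3-O7, the bond that ties the acetyl end to N3? 25% into the stretch of the path in which the bonds change, the electronic energy at B3LYP-D3(BJ)/ma-def2-SVP (with p functions on hydrogen) in a conductor-like polarizable continuum model of water stands at 22.6 kcal/mol above the minimum at the reactant end of the path; C6-N3 is 2.10 Å long (bond order 0.15), C6-C8 is 1.54 Å long (0.85), N3-O7 is 1.93 Å long (0.54).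

The saddle of this path is the next thing to pin down. Where does the transition state lie? The transition state lies at 42% of the stretch of the path in which the bonds change. How high is it? The calculation gives a barrier of 28.2 kcal/mol in electronic energy above the minimum at the reactant end of the path at B3LYP-D3(BJ)/ma-def2-SVP (with p functions on hydrogen) in a conductor-like polarizable continuum model of water. Beside it stands a barrier of 31.7 kcal/mol in electronic energy above the minimum at the reactant end of the path at ωB97M-V/def2-TZVP//B3LYP-D3(BJ)/ma-def2-SVP (with p functions on hydrogen) in a conductor-like polarizable continuum model of water.

How much of the change in C6-N3, C6-C8 and N3-O7 has been made at that point? The three forming and breaking bonds have made 46% of their change in bond order at the transition state, on average: by that measure (under 40% early, over 60% late) it is central; where it lies on the way, in per cent of the stretch, is another measure. The path has a single stage. Do those three bonds change together, or one after the other? Along the path C6-N3 lags behind N3-O7, and along the path C6-C8 lags behind N3-O7. And at the transition state itself, does N3-O7 stand further along than C6-N3 and C6-C8? N3-O7 is further along than C6-N3 at the transition state, and N3-O7 is further along than C6-C8 at the transition state.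

Further along the path, what is left of C6-C8 and N3-O7, and how close do C6 and N3 stand? 98% into the stretch of the path in which the bonds change, the electronic energy at B3LYP-D3(BJ)/ma-def2-SVP (with p functions on hydrogen) in a conductor-like polarizable continuum model of water stands at 11.2 kcal/mol below the minimum at the reactant end of the path; C6-N3 is 1.42 Å long (bond order 0.96), C6-C8 is 2.11 Å long (0.06), N3-O7 is 2.67 Å long (0.01). At 98% of that stretch the path is not yet at its end: the energy there lies 19.5 kcal/mol above the minimum at the product end of the path. The step has a reaction energy in electronic energy between the minima at the two ends of the path at B3LYP-D3(BJ)/ma-def2-SVP (with p functions on hydrogen) in a conductor-like polarizable continuum model of water that comes to -30.7 kcal/mol.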